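`Cc1cc(-c2ncco2)c[n:1][c:4]1[N:8]=[N+:3]=[N-:9]`

A: Start with the drawing. C4 is a carbon of a pyridine ring and carries the azide group through N8. The ring nitrogen N1 is bonded directly to C4, and the ring carbon on the other side of C4 bears a methyl group. An oxazole ring stands on the carbon separated from N1 by one ring carbon.

B: And the azide chain itself?

A: It runs N8, N3, N9, with the formal positive charge on N3 and the formal negative charge on the terminal N9. The step as drawn is `Cc1cc(-c2ncco2)c[n:1][c:4]1[N:8]=[N+:3]=[N-:9]>>Cc1cc(-c2ncco2)c[n:1]2[c:4]1[n:8][n:3][n:9]2`.

B: So N1 meets N9.

A: Yes, N1-N9 forms, and a ring closes through N1, C4, N8, N3 and N9. The product is drawn with no formal charges.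

A: As drawn, from left to right, this step is an azide-tetrazole ring closure.

B: Where do the structures come from?

A: The saddle point and the minima on both sides were optimised at B3LYP-D3(BJ)/def2-SVP in the gas phase. Every other level here is a single point on those geometries.

B: Then I have two questions. How high is the barrier from one level to the next? And what sign does the reaction energy carry at each level?

A: Unless something else is named, an energy here is an electronic energy at B3LYP-D3(BJ)/def2-SVP in the gas phase and a barrier is counted from the reactant at its lowest located minimum. The calculation finds a 20.0 kcal/mol barrier at B3LYP-D3(BJ)/def2-SVP in the gas phase, in electronic energy, above the reactant at its lowest located minimum. The balance of the step is a reaction energy of 1.0 kcal/mol at B3LYP-D3(BJ)/def2-SVP in the gas phase, in electronic energy, between the reactant and the product, each at its lowest located minimum.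

B: Now change the basis set alone. What does B3LYP-D3(BJ)/6-31G(d) give?

A: The same structures show a 17.4 kcal/mol barrier at B3LYP-D3(BJ)/6-31G(d)//B3LYP-D3(BJ)/def2-SVP in the gas phase, in electronic energy, above the reactant at its lowest located minimum. For the balance of the step there is a reaction energy of -2.3 kcal/mol at B3LYP-D3(BJ)/6-31G(d)//B3LYP-D3(BJ)/def2-SVP in the gas phase, in electronic energy, between the reactant and the product, each at its lowest located minimum. Set against B3LYP-D3(BJ)/def2-SVP, B3LYP-D3(BJ)/6-31G(d)//B3LYP-D3(BJ)/def2-SVP lowers the barrier, counted from the reactant at its lowest located minimum, by 2.6 kcal/mol; both barriers are in electronic energy in the gas phase.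

B: Stay with that basis set and take M06-2X/6-31G(d).

A: Here the step shows a 20.9 kcal/mol barrier at M06-2X/6-31G(d)//B3LYP-D3(BJ)/def2-SVP in the gas phase, in electronic energy, above the reactant at its lowest located minimum. Its balance is a reaction energy of -5.2 kcal/mol at M06-2X/6-31G(d)//B3LYP-D3(BJ)/def2-SVP in the gas phase, in electronic energy, between the reactant and the product, each at its lowest located minimum. Set against B3LYP-D3(BJ)/def2-SVP, M06-2X/6-31G(d)//B3LYP-D3(BJ)/def2-SVP moves the barrier, counted from the reactant at its lowest located minimum, by 0.9 kcal/mol: the two values count as about the same; both barriers are in electronic energy in the gas phase.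

B: And the last one, ωB97X-D/def2-TZVP?

A: On those structures the step shows a 21.3 kcal/mol barrier at ωB97X-D/def2-TZVP//B3LYP-D3(BJ)/def2-SVP in the gas phase, in electronic energy, above the reactant at its lowest located minimum. Its balance is a reaction energy of -3.7 kcal/mol at ωB97X-D/def2-TZVP//B3LYP-D3(BJ)/def2-SVP in the gas phase, in electronic energy, between the reactant and the product, each at its lowest located minimum. Set against B3LYP-D3(BJ)/def2-SVP, ωB97X-D/def2-TZVP//B3LYP-D3(BJ)/def2-SVP raises the barrier, counted from the reactant at its lowest located minimum, by 1.3 kcal/mol; both barriers are in electronic energy in the gas phase.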